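`Clc1cccc([C:3]#[N+:1][O-:4])c1.C[C:2]#[C:9]Br`

Start with what sits where. C3 is the carbon of the nitrile oxide unit: it carries the aryl ring on one side and N1 on the other, and O4 is the terminal atom, bonded to N1. N1 has the formal plus charge and O4 the formal minus. The chlorine stands meta to C3 on the aryl ring. On the alkyne, C2 carries the methyl group and C9 carries the bromine. None of C3, C2 or C9 bears a hydrogen.

The reaction as drawn: `Clc1cccc([C:3]#[N+:1][O-:4])c1.C[C:2]#[C:9]Br>>C[c:2]1[c:3](-c2cccc(Cl)c2)[n:1][o:4][c:9]1Br`

The step drawn here, read from left to right, is a 1,3-dipolar cycloaddition of a nitrile oxide to an alkyne.

Now read the two sides against each other. C3-C2 forms and O4-C9 forms, so the carbon with the aryl ring ends up bonded to the carbon with the methyl group, and the carbon with the bromine ends up bonded to oxygen. The product is a five-membered ring, and the aryl ring, the methyl group and the bromine all stay on its carbons. C3-N1 and C2-C9 are drawn as triple bonds on the left and as ring bonds on the right. N1 and O4 stay joined, as neighbours in the new ring.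

For the numbers from here on, unless something else is named, barriers are counted from the complex of the two partners and given in electronic energy, in the gas phase, at B3LYP-D3(BJ)/def2-SVP. Also, the bond orders are of Wiberg's kind, in the IAO basis.

Open for now: where the transition state lies, how high it stands, and how far the forming bonds have changed there.

The atoms to watch are C3 and C2 on one side, O4 and C9 on the other. 2% of the way along the stretch of the path in which the bonds change, the electronic energy at B3LYP-D3(BJ)/def2-SVP in the gas phase lies 16.5 kcal/mol above the complex of the two partners; C3-C2 measures 2.54 Å (bond order 0.07), O4-C9 measures 2.51 Å (0.06).

Where does the transition state lie? The transition state comes at 24% of the stretch of the path in which the bonds change.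

How high does it stand? The step has a barrier of 21.4 kcal/mol at B3LYP-D3(BJ)/def2-SVP in the gas phase, in electronic energy, above the complex of the two partners. Beside it stands a barrier of 22.6 kcal/mol at ωB97M-V/def2-TZVP//B3LYP-D3(BJ)/def2-SVP in the gas phase, in electronic energy, above the complex of the two partners.

How far have the two forming bonds changed at that point? At the transition state the two forming bonds stand, on average, at 19% of their change in bond order; under 40% counts as early and over 60% as late, so it is early; the per cent of the stretch measures something else, the place on the way.

Along the path the bonds change in one stage.

Back to the same four atoms, C3, C2, O4 and C9. 97% of the way along the stretch of the path in which the bonds change, the electronic energy at B3LYP-D3(BJ)/def2-SVP in the gas phase lies 53.6 kcal/mol below the complex of the two partners; C3-C2 measures 1.50 Å (bond order 1.14), O4-C9 measures 1.48 Å (1.02).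

Note that the point at 97% of that stretch is not the path's end: its energy stands 20.1 kcal/mol above the minimum at the product end of the path. The calculation gives a reaction energy of -73.7 kcal/mol at B3LYP-D3(BJ)/def2-SVP in the gas phase, in electronic energy, between the minima at the two ends of the path.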